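I look at the drawn structures. `C[C:4](C)=[N+:1]=[N-:6]` carries two methyl groups on C4. C4 is bonded to N1, and N1 to the terminal N6. `C[C:7]#[C:9]c1ccccn1` has a triple bond between C7 and C9. C7 bears a methyl group. C9 bears a pyridyl ring, joined at the ring carbon next to the ring nitrogen. The chain of C4, N1 and N6 has two ends. Each end needs one carbon of the triple bond. That gives two ways to pair them.

Path 2 is `C[C:4](C)=[N+:1]=[N-:6].C[C:7]#[C:9]c1ccccn1>>C[C:4]1(C)[N:1]=[N:6][C:7](C)=[C:9]1c1ccccn1`. Here C4-C9 forms and N6-C7 forms. In that product C4, with its two methyl groups, is bonded straight to the ring-bearing C9. Path 1 is `C[C:4](C)=[N+:1]=[N-:6].C[C:7]#[C:9]c1ccccn1>>C[C:4]1(C)[N:1]=[N:6][C:9](c2ccccn2)=[C:7]1C`. Here C4-C7 forms and N6-C9 forms. In that product C4 is bonded to the methyl-bearing C7, and the ring-bearing C9 is bonded to N6. On either path C4-N1 drops to a single bond and C7-C9 drops to a double bond. Either way a five-membered ring closes, with C4, N1, N6, C7 and C9 as its atoms.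

From the structures alone, what would one look for? The forecaster reasoned that the two methyl groups would make the diazo partner the nucleophile, with C4 as its attacking end. It reasoned that the pyridyl ring would withdraw electron density from the triple bond. The forecaster judged that C7 would then be the electrophilic end. It argued that C9 would suit the nitrogen end better. Matching by electrons should therefore pair C4 with C7 and N6 with C9. The forecaster thought that on path 2 the two methyl groups and the ring would get in each other's way. It expected that on path 1 the ring would stay conjugated into what it mistook for a forming carbon-nitrogen double bond; in the drawn product N6-C9 is a single bond, and the double bond at C9 is to C7. The forecaster expected that path 1 would have the lower barrier and guessed how wide the gap would be.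

Energies are given in electronic energy at ωB97M-V/def2-TZVP//B3LYP-D3(BJ)/def2-SVP in the gas phase and a barrier is counted from the separated molecules, unless something else is named. As to the order of the two barriers, the blind forecast that path 1 would have the lower barrier does not hold: the barrier in electronic energy above the separated molecules at ωB97M-V/def2-TZVP//B3LYP-D3(BJ)/def2-SVP in the gas phase on path 2, 11.4 kcal/mol, is lower than that on path 1, 13.7 kcal/mol. The blind forecast of 3.0 kcal/mol for the gap by which path 1 would lie below the other, both barriers taken in electronic energy above the separated molecules at ωB97M-V/def2-TZVP//B3LYP-D3(BJ)/def2-SVP in the gas phase, came out 5.3 kcal/mol too large.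

Now the saddle points, one path at a time. By bond order is meant the Wiberg bond order in the IAO basis, by charge the IAO charge, at B3LYP-D3(BJ)/def2-SVP. The transition state is early in both paths. Path 2 comes up now, with its pair of new bonds. C4-C9 has made 26% of its change in bond order at the transition state of path 2, and N6-C7 has made 22% of its change in bond order. Path 1 has its own pair. C4-C7 has made 30% of its change in bond order at the transition state of path 1, and N6-C9 has made 18% of its change in bond order.

Now I put the two paths side by side. Path 2 is favoured over path 1, of the paths computed. The barrier in electronic energy above the separated molecules at ωB97M-V/def2-TZVP//B3LYP-D3(BJ)/def2-SVP in the gas phase of path 2 lies 2.3 kcal/mol below that of path 1.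

I turn to the product side of each path, `CC1=C(c2ccccn2)C(C)(C)N=N1` on path 2 and `CC1=C(c2ccccn2)N=NC1(C)C` on path 1. The reaction energy in electronic energy between the separate, relaxed molecules of the two sides at ωB97M-V/def2-TZVP//B3LYP-D3(BJ)/def2-SVP in the gas phase on path 1, -63.0 kcal/mol, is lower than that on path 2, -61.9 kcal/mol. A second pair of barriers is at hand. The barrier in electronic energy above the separated molecules at B3LYP-D3(BJ)/def2-SVP in the gas phase on path 1, 11.0 kcal/mol, is higher than that on path 2, 7.4 kcal/mol.

I go back to the transition states for the charges. C4 is where I begin. The charge on C4 at the transition state of path 1, 0.03 e, and that at the transition state of path 2, 0.05 e, are about the same. Then come the two carbons of the triple bond. Path 2 shows a charge of -0.13 e on C9 at the transition state of path 2 and a charge of -0.03 e on C7. Path 1 shows a charge of -0.06 e on C7 at the transition state of path 1 and a charge of -0.08 e on C9. That leaves N6. The charge on N6 at the transition state of path 2, -0.13 e, is more negative than that at the transition state of path 1, -0.09 e. Does the charge on N6 go along with the barrier in this pair? In this pair the lower barrier in electronic energy above the separated molecules at ωB97M-V/def2-TZVP//B3LYP-D3(BJ)/def2-SVP in the gas phase goes with the more negative charge on N6 at the transition state.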